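`[BH3-:5][NH3+:1].COC(OC)/[CH:4]=[N:8]/C>>[BH2:5][NH2:1].COC(OC)[CH2:4][NH:8]C`

`[BH3-:5][NH3+:1].C/[CH:4]=[N:8]/C>>[BH2:5][NH2:1].C[CH2:4][NH:8]C`

Read from left to right, both reactions drawn here are of one class: each is a transfer of two hydrogens from an amine borane to an imine.

Both reactions start from the same amine borane, in which B5 carries H5 and two further hydrogens, N1 carries H1 and two further hydrogens, and the drawing places a formal negative charge on boron and a formal positive charge on nitrogen. Both also share the reacting part of the imine: the double bond C4-N8, with a methyl group on N8 and one hydrogen on C4. Two bonds form, H1-N8 and H5-C4, and two break, H1-N1 and B5-H5: H1 passes from N1 to N8, and H5 passes from B5 to C4. C4-N8 drops to a single bond. The one group that is changed sits directly on C4, an atom that gains a bond. In the dimethoxymethyl member it is a carbon bearing one hydrogen and two methoxy groups; in the methyl member it is a methyl group. Neither group has a bond that forms or breaks. Each reaction gives the same boron product, in which B5 and N1 each keep two hydrogens and stay bonded to each other, with the formal charges gone. The second product is a secondary amine: N8 now carries the former H1, its methyl group and C4, and C4 carries the former H5, its original hydrogen and the changed group.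

A gap is called only where it is larger than 1.0 kcal/mol; the numbers compared are electronic energies in the gas phase; a barrier means, for both members, the height above the separated molecules; each structure is the one optimised at B3LYP-D3(BJ)/def2-SVP, whatever the level of its energy. At B3LYP-D3(BJ)/def2-SVP one finds a barrier of 3.4 kcal/mol for the dimethoxymethyl member and of 5.2 kcal/mol for the methyl member; the dimethoxymethyl member's is the lower by 1.8 kcal/mol. At B3LYP-D3(BJ)/def2-TZVP, the dimethoxymethyl member has a barrier of 9.5 kcal/mol and the methyl member one of 9.7 kcal/mol: the two lie 0.2 kcal/mol apart, too close to call. Between B3LYP-D3(BJ)/def2-SVP and B3LYP-D3(BJ)/def2-TZVP the two barriers move by +6.1 kcal/mol (the dimethoxymethyl member) and +4.5 kcal/mol (the methyl member); the gap between the two, counted as the methyl member's barrier less the dimethoxymethyl member's, changes from +1.8 kcal/mol to +0.2 kcal/mol, by 1.6 kcal/mol. For the 77 pairs counted in this class, which 79 reactions make up, the sizes of the moves have these medians: 4.7 kcal/mol for a barrier, 0.4 kcal/mol for a gap; for eight of ten gaps the move is 0.9 kcal/mol or less; among the 45 pairs with a called gap at B3LYP-D3(BJ)/def2-SVP the order is the same at B3LYP-D3(BJ)/def2-TZVP for 36, the other way round for none and too close to call for 9; this pair is one of those counted. If a further pair of this class is in question, take the gap at B3LYP-D3(BJ)/def2-SVP as the estimate of the gap at B3LYP-D3(BJ)/def2-TZVP, usually to within 0.9 kcal/mol; the barriers themselves move at least twice as far: 4.7 kcal/mol in the median against 0.4 kcal/mol; what is counted is what the change of level does to a pair's gap, not the error of either level. Here the gap moves by 1.6 kcal/mol, which is beyond the allowance of 0.9 kcal/mol; the pair's order, called at B3LYP-D3(BJ)/def2-SVP, comes too close to call at B3LYP-D3(BJ)/def2-TZVP.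

How often such an estimate holds was counted on some computed cases of the class; for further cases it may hold less often.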